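Let us start with the frontier orbitals of the two molecules on the board. To keep them apart, partner A is `C[C:4]#[C:9]C`, which bears C4 and C9, and partner B is `[OH:7][S:1]C1OCCO1`, which bears S1, O7 and H7. Partner A brings the HOMO of partner A at -6.8 eV at B3LYP-D3(BJ)/def2-SVP and the LUMO of partner A at 1.5 eV at B3LYP-D3(BJ)/def2-SVP. Partner B brings the HOMO of partner B at -6.3 eV at B3LYP-D3(BJ)/def2-SVP and the LUMO of partner B at -0.2 eV at B3LYP-D3(BJ)/def2-SVP.

Now we write the whole step out, atom labels and all: `C[C:4]#[C:9]C.C1COC([S:1][OH:7])O1>>C/[CH:4]=[C:9](\C)[S@:1](C1OCCO1)=[O:7]`. The step drawn here, read from left to right, is a syn addition of a sulfenic acid to an alkyne over five centres, giving the vinyl sulfoxide.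

Let us read the structures slowly. In partner A, C4 and C9 share a triple bond, and each carries a methyl group. Partner B has a five-membered ring with two oxygen atoms in it. S1 hangs on the ring carbon between those two oxygens, O7 sits on S1, and H7 sits on O7. On the right of the arrow, the former H7 stands on C4, S1 stands on C9, C4 and C9 share a double bond, and O7 remains on S1, now joined by a double bond. So two bonds form, C4-H7 and C9-S1, and one breaks, O7-H7.

Several things are open. Which way do electrons move between the partners? How long are the three reacting bonds at the transition state, and how far has each come? How high is the climb, and where does the step end?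

Of the two pairings of orbitals, the gap from the HOMO of partner A to the LUMO of partner B at B3LYP-D3(BJ)/def2-SVP, 6.5 eV, is smaller than the gap from the HOMO of partner B to the LUMO of partner A at B3LYP-D3(BJ)/def2-SVP, 7.9 eV.

To follow the bonds we need a yardstick: by bond order is meant the Wiberg bond order in the IAO basis, by charge the IAO charge, at B3LYP-D3(BJ)/def2-SVP. The optimised structure has lengths of 1.40 Å for C4-H7 and 2.40 Å for C9-S1 and 1.20 Å for O7-H7 at the transition state. For comparison, the ends of the path give an O7-H7 distance of 0.98 Å at the reactant end of the path, a C4-H7 distance of 1.10 Å at the product end of the path and a C9-S1 distance of 1.83 Å. How far have the bonds come? On average the three forming and breaking bonds stand at 42% of their change in bond order at the transition state. Does the hydrogen leave one atom and reach the other as separate events? Along the path O7-H7 and C4-H7 change together, and at the transition state, O7-H7 and C4-H7 are about equally far along. What does the path look like as a whole? The path runs in one stage, and this is a central transition state.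

Which partner has given electrons by this point? In the calculation, partner B has given up 0.10 e of charge at the transition state, and partner A has taken up 0.10 e of charge at the transition state.

Now the climb. Unless something else is named, an energy here is an enthalpy at ωB97M-V/def2-TZVP on geometries from B3LYP-D3(BJ)/def2-SVP in the gas phase and a barrier is counted from the complex of the two partners. The calculation gives a barrier of 20.6 kcal/mol above the complex of the two partners, in enthalpy at ωB97M-V/def2-TZVP//B3LYP-D3(BJ)/def2-SVP in the gas phase.

What does it cost to bend each partner into shape? The electronic distortion energy of partner B at B3LYP-D3(BJ)/def2-SVP in the gas phase, 25.5 kcal/mol, is larger than that of partner A, 20.3 kcal/mol. Opposite that cost stands an electronic interaction energy of -34.3 kcal/mol between the two distorted partners at the transition state at B3LYP-D3(BJ)/def2-SVP in the gas phase.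

Where does the step end? It closes with a reaction energy that comes to -18.0 kcal/mol between the minima at the two ends of the path, in enthalpy at ωB97M-V/def2-TZVP//B3LYP-D3(BJ)/def2-SVP in the gas phase.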